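`C[C:6](=[O:8])[N:1](c1ccc([N+](=O)[O-])cc1)[SiH3:7]`

A silyl group, an acetyl group and a para-nitrophenyl ring sit on N1 in the step drawn as `C[C:6](=[O:8])[N:1](c1ccc([N+](=O)[O-])cc1)[SiH3:7]>>C/[C:6]([O:8][SiH3:7])=[N:1]\c1ccc([N+](=O)[O-])cc1`. As drawn, from left to right, this step is a 1,3-shift of a silyl group from nitrogen to oxygen.

What is the molecule on the left? It is the amide `C[C:6](=[O:8])[N:1]([SiH3:7])c1ccc([N+](=O)[O-])cc1`, in which N1 has three single bonds: to Si7, to the carbonyl carbon C6 and to a carbon of the ring, with the nitro group para to that ring carbon. C6 stands between N1 and O8 and also bears a methyl group. It has a double bond to O8, and O8 has no further partner. Si7 carries three hydrogens besides its bond to N1.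

What is the molecule on the right? It is the silyl imidate `C/[C:6](=[N:1]\c1ccc([N+](=O)[O-])cc1)[O:8][SiH3:7]`. O8 now bridges Si7 and C6, and Si7 carries its three hydrogens besides its bond to O8. C6 bears the methyl group and has a double bond to N1, and the para-nitrophenyl ring is the one other substituent on N1.

Which bonds differ between the two sides? The Si7-O8 bond is new on the product side, and Si7-N1 is gone. N1-C6 rises to a double bond, and C6-O8 drops to a single bond.

All energies are electronic energies in the gas phase; each reaction energy is taken between the reactant and the product, each at its lowest located minimum; both levels are run on one set of geometries, from B3LYP-D3(BJ)/def2-SVP. From B3LYP-D3(BJ)/def2-SVP to B3LYP-D3(BJ)/def2-TZVP this step's reaction energy goes from 0.8 kcal/mol to -0.9 kcal/mol, a shift of -1.7 kcal/mol; the two levels give the reaction energy opposite signs. In this class, with 198 steps counted, shifts run from -2.3 kcal/mol to -1.5 kcal/mol in eight cases of ten, with a median of -1.7 kcal/mol; this step is among those counted and lies inside that span. With a further step of this class in hand, the reaction energy at B3LYP-D3(BJ)/def2-TZVP is estimated as the one at B3LYP-D3(BJ)/def2-SVP less 1.7 kcal/mol, usually to within 0.6 kcal/mol (how far the span above reaches from its median); what the margin covers is the shift's spread among the counted steps, not the error of either level. On this step 0.8 kcal/mol less 1.7 kcal/mol gives -0.9 kcal/mol, which is the value computed at B3LYP-D3(BJ)/def2-TZVP to the tenth.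

How often such an estimate holds was counted on some computed cases of the class; for further cases it may hold less often.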